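The ring of atoms in which the bonds change has five members at the saddle point, three from one molecule and two from the other: `C/[N+:2]([CH2-:4])=[CH:7]\C.C[C:9]#[C:6]Br>>C[N:2]1[CH2:4][C:6](Br)=[C:9](C)[C@@H:7]1C`. The step drawn here, read from left to right, is a 1,3-dipolar cycloaddition of an azomethine ylide to an alkyne.

Start with the ylide, `C/[N+:2]([CH2-:4])=[CH:7]\C`. Its centre is N2, which carries a methyl group and a formal plus charge. On one side N2 is joined to C4, a methylene end with a formal minus charge and two hydrogens on it. On the other side N2 is double-bonded to C7, which holds one hydrogen and one methyl group. The two ends of this three-atom unit are therefore different as drawn: C4 bears hydrogens alone, and C7 bears a methyl group.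

The alkyne, `C[C:9]#[C:6]Br`, has two different ends as well. C6 carries a bromine atom, C9 carries a methyl group, and C9-C6 is the triple bond between them.

Now read the labels across the arrow. C4 is joined to C6, the carbon with the bromine, and C7 is joined to C9, the carbon with the methyl group. C4-C6 is a new bond. C7-C9 is a new bond. So two bonds form, and nothing is lost from either molecule: every atom of both partners stands in the product. C7-N2 drops to a single bond. C9-C6, triple in the alkyne, is a double bond in the product.

The reacting atoms at the saddle point, in ring order, are N2, C4, C6, C9 and C7. Four groups sit on them: a methyl group on N2, a bromine atom on C6, a methyl group on C9 and a methyl group on C7.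

The product is `C[N:2]1[CH2:4][C:6](Br)=[C:9](C)[C@@H:7]1C`, a ring of five atoms with one nitrogen in it. N2 keeps its methyl group and has no formal charge, and C4 is a methylene group between N2 and C6. C6 keeps its bromine and C9 keeps its methyl group, and these two carbons hold the double bond of the ring. C7 lies between N2 and C9, bears one hydrogen and one methyl group, and is the one stereocentre drawn.

Energies are electronic, at B3LYP-D3(BJ)/def2-SVP in the gas phase, counted from the complex of the two partners; how far a bond has come means the share made of its change in Wiberg bond order between the path's two ends. 2.5 kcal/mol is the barrier, -84.7 kcal/mol the reaction energy. The saddle point has C7-C9 at 2.80 Å (bond order 0.10) and C4-C6 at 2.66 Å (bond order 0.13). At the saddle point the two forming bonds have come 11% of their way on the mean; its class, 123 steps computed alike, has a median of 21%, with eight of ten from 15% to 23%: this step lies under the lower end of that span. These steps split at their median reaction energy, -67.2 kcal/mol: the more downhill half has its saddle points at a median of 19%, the other half at 22%: in this class the bonds have come less far at the saddle points of the more downhill steps; this step is of the more downhill half. Beside two other classes computed alike, from the most downhill on, each with its median reaction energy and the median of how far the bonds have come at its saddle points: this step's class, 123 steps: -67.2 kcal/mol, 21%; a 1,3-dipolar cycloaddition of an azide to an alkene, 434 steps: -21.0 kcal/mol, 35%; a cheletropic loss of sulfur dioxide from a 3-sulfolene to a diene, 408 steps: +1.1 kcal/mol, 54%. At the more reliable ωB97M-V/def2-TZVP the median reaction energy for the cheletropic loss of sulfur dioxide from a 3-sulfolene to a diene would be about +14 kcal/mol in place of +1.1 kcal/mol.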